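The ring of `C[n:1]1[n:4][c:8](-c2c(F)c(F)c(F)c(F)c2F)[o:5][c:2]1=O` has five atoms: N1, N4, C8, O5 and C2. A methyl group sits on N1, a pentafluorophenyl group sits on C8, and C2 carries the carbonyl oxygen. N4 stands between N1 and C8 and has no substituent, while O5 bridges C8 and C2.

The reaction as drawn is `C[n:1]1[n:4][c:8](-c2c(F)c(F)c(F)c(F)c2F)[o:5][c:2]1=O>>C[N-:1][N+:4]#[C:8]c1c(F)c(F)c(F)c(F)c1F.O=[C:2]=[O:5]`. As drawn, from left to right, this step is a loss of carbon dioxide from a 1,3,4-oxadiazol-2(3H)-one to a nitrile imine.

Two ring bonds break, C8-O5 and N1-C2. The piece that leaves is made of O5, C2 and the carbonyl oxygen, and it departs as carbon dioxide. N1, N4 and C8 stay behind in the nitrile imine, with the methyl group on N1 and the pentafluorophenyl group on C8.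

Which of the two bonds should give way first? The forecaster reasoned that N1-C2 would resist stretching as an amide-type bond. C8-O5 should lengthen first, helped by the incipient triple bond at C8 and by the pentafluorophenyl ring. The forecaster pictured a single transition state with two recognizable stages of change, the oxygen departing from C8 and then the nitrogen from C2.

Where on the path should the saddle point lie, and what should it cost? The forecaster judged that two bonds would be breaking without an early compensating gain. The transition state should look like the open products more than the ring, and so it should be late. The forecaster concluded that the same missing gain would govern the height of the barrier.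

For the numbers that come, barriers are counted from the minimum at the reactant end of the path; unless something else is named they are given in electronic energy, in the gas phase, at B3LYP-D3(BJ)/def2-SVP. The charges are IAO charges and the bond orders are of Wiberg's kind, in the IAO basis.

How long are C8-O5 and N1-C2 on the climb? 50% into the stretch of the path in which the bonds change, the electronic energy at B3LYP-D3(BJ)/def2-SVP in the gas phase stands at 52.5 kcal/mol above the minimum at the reactant end of the path; C8-O5 is 2.34 Å long (bond order 0.18), N1-C2 is 1.64 Å long (0.65).

Where does the transition state lie? The transition state lies at 55% of the stretch of the path in which the bonds change. The height of the climb comes to a barrier of 52.8 kcal/mol in electronic energy above the minimum at the reactant end of the path at B3LYP-D3(BJ)/def2-SVP in the gas phase. Beside it stands a barrier of 59.5 kcal/mol in electronic energy above the minimum at the reactant end of the path at ωB97M-V/def2-TZVP//B3LYP-D3(BJ)/def2-SVP in the gas phase. The blind forecast of 37.0 kcal/mol for the barrier in electronic energy above the minimum at the reactant end of the path at B3LYP-D3(BJ)/def2-SVP in the gas phase came out 15.8 kcal/mol too low. For the position of the saddle point, the blind forecast that the transition state would be late holds: judged by how far the bond changes have come, the transition state is late. At the transition state, N1-C2 is less advanced than C8-O5.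

Do the two bonds change together or one after the other? C8-O5 is half changed at 27% of the stretch of the path in which the bonds change, while N1-C2 is half changed at 55% of that stretch. The blind forecast that C8-O5 would change before N1-C2 along the path holds: along the path C8-O5 changes before N1-C2. Turning to the shape of the path, the forecast that the path would run in two stages does not hold: along the path the bonds change in one stage.

How do C8-O5 and N1-C2 stand near the close of the stretch? 98% into the stretch of the path in which the bonds change, the electronic energy at B3LYP-D3(BJ)/def2-SVP in the gas phase stands at 45.7 kcal/mol above the minimum at the reactant end of the path; C8-O5 is 2.83 Å long (bond order 0.01), N1-C2 is 2.25 Å long (0.12).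

At 98% of that stretch the path is not yet at its end: the energy there lies 8.6 kcal/mol above the minimum at the product end of the path. The calculation finds a 37.1 kcal/mol reaction energy in electronic energy between the minima at the two ends of the path at B3LYP-D3(BJ)/def2-SVP in the gas phase.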